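We have two dienes on the board, `[CH2:8]=[CH:2][C:7](=[CH2:6])S(C)(=O)=O` and `[CH2:8]=[CH:2][C:7](=[CH2:6])C`, and each meets one partner, `[CH2:5]=[CH:3]C=O`. The one thing we change is the group on C7: methylsulfonyl in one member, methyl in the other. Reading the labels, C7 is an inner carbon of the diene, bonded to C2 and to the methylene end C6. The other methylene end is C8, attached to C2. The partner carries its carbonyl group on C3, and its methylene end is C5. Two bonds form: C8-C3 and C6-C5. C2-C7 rises to a double bond, while C8-C2, C7-C6 and C3-C5 each drop to a single bond. The product is a ring of six carbons with the varied group on C7. That carbon forms no new bond to another atom, so the group stands next to the reacting end C6, and C2 lies between C7 and C8.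

From the structures alone, the forecaster reasoned that the methyl group would push electron density into the diene and leave a well-matched pair. The forecaster argued that the methylsulfonyl group would pull density out of the diene and leave both partners electron-poor. The forecaster expected the methyl member to have the lower barrier and put a figure on the gap.

What follows is electronic energy at ωB97M-V/def2-TZVP on geometries from B3LYP-D3(BJ)/def2-SVP in the gas phase wherever nothing else is named, with each barrier counted from the separated molecules. On the order of the two members: the blind forecast that the methyl member would have the lower barrier does not hold: the barrier in electronic energy above the separated molecules at ωB97M-V/def2-TZVP//B3LYP-D3(BJ)/def2-SVP in the gas phase for the methylsulfonyl member, 13.2 kcal/mol, is lower than that for the methyl member, 16.1 kcal/mol. The blind forecast of 3.5 kcal/mol for the gap by which the methyl member would lie below the other, both barriers taken in electronic energy above the separated molecules at ωB97M-V/def2-TZVP//B3LYP-D3(BJ)/def2-SVP in the gas phase, came out 6.4 kcal/mol too large. Across the pair, the barrier in electronic energy above the separated molecules at ωB97M-V/def2-TZVP//B3LYP-D3(BJ)/def2-SVP in the gas phase of the methyl member lies 2.9 kcal/mol above that of the methylsulfonyl member.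

Now we go to the transition states. The group stands on C7, and C7 is bonded to C6. The next bond to ask about is C6-C5. C6-C5 at the transition state of the methylsulfonyl member, 2.10 Å, is longer than that bond at the transition state of the methyl member, 2.05 Å. At the other end of the diene, C8 meets C3. C8-C3 at the transition state of the methylsulfonyl member, 2.55 Å, is shorter than that bond at the transition state of the methyl member, 2.62 Å.

How far has each bond come? By bond order is meant the Wiberg bond order in the IAO basis, at B3LYP-D3(BJ)/def2-SVP. At the transition state of the methylsulfonyl member, C6-C5 is further along than C8-C3, and at the transition state of the methyl member, C8-C3 is less advanced than C6-C5. Now the pair of bonds as a whole: the mean share of their change in bond order that the two forming bonds have made at the transition state of the methylsulfonyl member, 32%, and that at the transition state of the methyl member, 33%, are about the same. How evenly do the two forming bonds change? The synchronicity at the transition state of the methylsulfonyl member, 0.67, is larger than that at the transition state of the methyl member, 0.59. Placed along the path, the transition state is early in both members.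

Where does the step end? The reaction energy in electronic energy between the separate, relaxed molecules of the two sides at ωB97M-V/def2-TZVP//B3LYP-D3(BJ)/def2-SVP in the gas phase for the methyl member, -45.3 kcal/mol, is higher than that for the methylsulfonyl member, -49.6 kcal/mol. For a second reading of the two barriers, the barrier in electronic energy above the separated molecules at B3LYP-D3(BJ)/def2-SVP in the gas phase for the methyl member, 8.5 kcal/mol, is higher than that for the methylsulfonyl member, 5.5 kcal/mol.

Does the C8-C3 distance at the transition state go along with the barrier here?

In this pair the lower barrier in electronic energy above the separated molecules at ωB97M-V/def2-TZVP//B3LYP-D3(BJ)/def2-SVP in the gas phase goes with the shorter C8-C3 distance at the transition state.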